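Begin with the drawing: `C[C:9](=O)[O:6]/[CH:3]=[N:8]/c1ccc(Br)cc1>>C[C:9](=O)[N:8](c1ccc(Br)cc1)[CH:3]=[O:6]`. On the left, C9 carries a methyl group and a carbonyl oxygen and is bonded to O6. O6 sits on C3, a carbon with one hydrogen, double-bonded to N8, and N8 carries a bromophenyl ring. On the right, N8 holds three groups: that ring, the acetyl unit around C9, and C3, now a formyl carbon. What must change? N8-C9 forms and O6-C9 breaks, so the acetyl unit moves from oxygen to nitrogen. C3-N8 drops to a single bond and C3-O6 rises to a double bond. As drawn, from left to right, this step is a Mumm rearrangement.

What has to be known next? How high is the saddle point between these two structures, what energy separates the two ends of the step, and how much of each answer belongs to the level? The saddle point and the minima on both sides were optimised at B3LYP-D3(BJ)/def2-SVP, and every other level here is a single point on those geometries. The level is B3LYP-D3(BJ)/def2-SVP in the gas phase, the energies are given in electronic energy and a barrier is counted from the reactant at its lowest located minimum, unless something else is named. The calculation finds a barrier of 22.6 kcal/mol above the reactant at its lowest located minimum, in electronic energy at B3LYP-D3(BJ)/def2-SVP in the gas phase. For the step as a whole there is a -13.1 kcal/mol reaction energy between the reactant and the product, each at its lowest located minimum, in electronic energy at B3LYP-D3(BJ)/def2-SVP in the gas phase.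

Is that barrier a property of the step or of the level? A sceptic asks again on those geometries. The answer is a barrier of 24.5 kcal/mol above the reactant at its lowest located minimum, in electronic energy at B3LYP/def2-SVP//B3LYP-D3(BJ)/def2-SVP in the gas phase. The two ends of the step are then separated by a -9.7 kcal/mol reaction energy between the reactant and the product, each at its lowest located minimum, in electronic energy at B3LYP/def2-SVP//B3LYP-D3(BJ)/def2-SVP in the gas phase. With B3LYP-D3(BJ)/def2-SVP as the reference, B3LYP/def2-SVP//B3LYP-D3(BJ)/def2-SVP gives a barrier, counted from the reactant at its lowest located minimum, that is 1.9 kcal/mol higher, in electronic energy in the gas phase.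

What does another functional give on the same basis set? The answer now is a barrier of 23.0 kcal/mol above the reactant at its lowest located minimum, in electronic energy at PBE0-D3(BJ)/def2-SVP//B3LYP-D3(BJ)/def2-SVP in the gas phase. The step itself carries a -13.7 kcal/mol reaction energy between the reactant and the product, each at its lowest located minimum, in electronic energy at PBE0-D3(BJ)/def2-SVP//B3LYP-D3(BJ)/def2-SVP in the gas phase. With B3LYP-D3(BJ)/def2-SVP as the reference, PBE0-D3(BJ)/def2-SVP//B3LYP-D3(BJ)/def2-SVP moves the barrier, counted from the reactant at its lowest located minimum, by no more than 0.4 kcal/mol, in electronic energy in the gas phase: the two values count as about the same.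

And the basis set? The saddle point now stands at a barrier of 22.7 kcal/mol above the reactant at its lowest located minimum, in electronic energy at PBE0-D3(BJ)/def2-TZVP//B3LYP-D3(BJ)/def2-SVP in the gas phase. Next comes a -11.4 kcal/mol reaction energy between the reactant and the product, each at its lowest located minimum, in electronic energy at PBE0-D3(BJ)/def2-TZVP//B3LYP-D3(BJ)/def2-SVP in the gas phase. With B3LYP-D3(BJ)/def2-SVP as the reference, PBE0-D3(BJ)/def2-TZVP//B3LYP-D3(BJ)/def2-SVP moves the barrier, counted from the reactant at its lowest located minimum, by no more than 0.1 kcal/mol, in electronic energy in the gas phase: the two values count as about the same.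

What happens when that basis set stays and the functional changes? ωB97X-D/def2-TZVP answers with a barrier of 25.1 kcal/mol above the reactant at its lowest located minimum, in electronic energy at ωB97X-D/def2-TZVP//B3LYP-D3(BJ)/def2-SVP in the gas phase. For the two ends it brings a -12.4 kcal/mol reaction energy between the reactant and the product, each at its lowest located minimum, in electronic energy at ωB97X-D/def2-TZVP//B3LYP-D3(BJ)/def2-SVP in the gas phase. With B3LYP-D3(BJ)/def2-SVP as the reference, ωB97X-D/def2-TZVP//B3LYP-D3(BJ)/def2-SVP gives a barrier, counted from the reactant at its lowest located minimum, that is 2.5 kcal/mol higher, in electronic energy in the gas phase.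

One name remains to be asked. Its answer is a barrier of 28.2 kcal/mol above the reactant at its lowest located minimum, in electronic energy at M06-2X/6-31G(d)//B3LYP-D3(BJ)/def2-SVP in the gas phase. Between the two ends it places a -10.3 kcal/mol reaction energy between the reactant and the product, each at its lowest located minimum, in electronic energy at M06-2X/6-31G(d)//B3LYP-D3(BJ)/def2-SVP in the gas phase. With B3LYP-D3(BJ)/def2-SVP as the reference, M06-2X/6-31G(d)//B3LYP-D3(BJ)/def2-SVP gives a barrier, counted from the reactant at its lowest located minimum, that is 5.6 kcal/mol higher, in electronic energy in the gas phase.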